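The question is which barriers the four rival paths between a dipole and an alkene show, and what goes with those barriers. In the dipole `CCC(=O)[N-:1][N+:6](C)=[CH2:2]`, N1 bears a propanoyl group and a formal negative charge. N6 bears a methyl group and a formal positive charge, and C2 is a bare methylene end double-bonded to N6. In the alkene `CO[CH:3]=[CH2:8]`, C3 bears a methoxy group and C8 is a methylene end.

Two bonds form on every path, one at C2 and one at N1, and the paths differ in which alkene carbon goes to which end. In one pairing C2-C3 and N1-C8 form: `CCC(=O)[N-:1][N+:6](C)=[CH2:2].CO[CH:3]=[CH2:8]>>CCC(=O)[N:1]1[N:6](C)[CH2:2][C@@H:3](OC)[CH2:8]1`. In the other pairing C2-C8 and N1-C3 form: `CCC(=O)[N-:1][N+:6](C)=[CH2:2].CO[CH:3]=[CH2:8]>>CCC(=O)[N:1]1[N:6](C)[CH2:2][CH2:8][C@H:3]1OC`. On all four paths C2-N6 drops to a single bond, and C3-C8 drops to a single bond. Each product is a five-membered ring with the two nitrogens side by side. The substituted carbon is C3, and the name of a path says whether it ends up bonded to carbon or to nitrogen. Each pairing comes in an endo and an exo form. That gives the exo substituted carbon at carbon path, the endo substituted carbon at nitrogen path, the endo substituted carbon at carbon path and the exo substituted carbon at nitrogen path.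

The forecaster reasoned that the acyl group would make the dipole electron-poor. It reasoned that the filled orbital of the alkene would then interact with the empty orbital of the dipole. The forecaster expected the largest lobes on C2 and C8, and it judged that this pairing would be the best match. It argued that C3 on N1 would build an acetal-like center and lower the barrier further. The forecaster expected that both paths with the substituted carbon at carbon would lie above the other two. It reasoned that a methoxy group would offer no useful overlap in the endo arrangement, and that the deciding factor would be its closeness to the N6 methyl group and the acyl group. The forecaster expected that exo would lie below endo in each pairing, and it expected that the endo substituted carbon at carbon path would lie highest.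

The setting, unless another is named: electronic energy, ωB97M-V/def2-TZVP//B3LYP-D3(BJ)/def2-SVP, the gas phase, with a barrier measured from the separated molecules. Now the four barriers. The blind forecast that the barriers would rise in the order the exo substituted carbon at nitrogen path, the endo substituted carbon at nitrogen path, the exo substituted carbon at carbon path and the endo substituted carbon at carbon path does not hold: in rising order of the barrier in electronic energy above the separated molecules at ωB97M-V/def2-TZVP//B3LYP-D3(BJ)/def2-SVP in the gas phase: the endo substituted carbon at nitrogen path, 7.8 kcal/mol; the exo substituted carbon at nitrogen path, 11.5 kcal/mol; the endo substituted carbon at carbon path, 15.8 kcal/mol; the exo substituted carbon at carbon path, 18.7 kcal/mol.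

Bond orders are Wiberg bond orders in the IAO basis and charges are IAO charges, at B3LYP-D3(BJ)/def2-SVP. The optimised structures then give the distances of the forming bonds. One saddle point shows C2-C3 at 2.16 Å and N1-C8 at 2.21 Å at the transition state of the exo substituted carbon at carbon path. Another shows C2-C8 at 2.08 Å and N1-C3 at 2.51 Å at the transition state of the endo substituted carbon at nitrogen path. There C2-C8 is further along than N1-C3 at the transition state of the endo substituted carbon at nitrogen path. A third shows C2-C3 at 2.11 Å and N1-C8 at 2.32 Å at the transition state of the endo substituted carbon at carbon path. The fourth shows C2-C8 at 2.21 Å and N1-C3 at 2.40 Å at the transition state of the exo substituted carbon at nitrogen path. The transition state is early in all four paths.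

Now the two paths that share the substituted carbon at nitrogen. The endo substituted carbon at nitrogen path is favoured over the exo substituted carbon at nitrogen path, of the paths computed. Between those two, the barrier in electronic energy above the separated molecules at ωB97M-V/def2-TZVP//B3LYP-D3(BJ)/def2-SVP in the gas phase of the endo substituted carbon at nitrogen path lies 3.7 kcal/mol below that of the exo substituted carbon at nitrogen path. Across the pairings, the barrier in electronic energy above the separated molecules at ωB97M-V/def2-TZVP//B3LYP-D3(BJ)/def2-SVP in the gas phase of the endo substituted carbon at nitrogen path lies 8.0 kcal/mol below that of the endo substituted carbon at carbon path. The calculation finds a range of 10.9 kcal/mol between the lowest and the highest value of the barrier in electronic energy above the separated molecules at ωB97M-V/def2-TZVP//B3LYP-D3(BJ)/def2-SVP in the gas phase in the series.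

Next comes the charge at the nitrogen end. In rising order of the charge on N1 at the transition state: the endo substituted carbon at nitrogen path, -0.37 e, and the exo substituted carbon at nitrogen path, -0.36 e, about the same; the endo substituted carbon at carbon path, -0.31 e, and the exo substituted carbon at carbon path, -0.30 e, about the same. Does that charge go along with the barrier? Among the four paths, in every pair that differs in both, the lower barrier in electronic energy above the separated molecules at ωB97M-V/def2-TZVP//B3LYP-D3(BJ)/def2-SVP in the gas phase goes with the more negative charge on N1 at the transition state; in two further pairs the barrier differs though that charge does not.

Now the carbon charges, on one path from each pairing. The exo substituted carbon at carbon path has a charge of -0.17 e on C2 at the transition state of the exo substituted carbon at carbon path, a charge of 0.03 e on C3 and a charge of -0.29 e on C8. The endo substituted carbon at nitrogen path has a charge of -0.15 e on C2 at the transition state of the endo substituted carbon at nitrogen path, a charge of 0.10 e on C3 and a charge of -0.35 e on C8.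

Now the reaction energies. In rising order of the reaction energy in electronic energy between the separate, relaxed molecules of the two sides at ωB97M-V/def2-TZVP//B3LYP-D3(BJ)/def2-SVP in the gas phase: the endo substituted carbon at nitrogen path, -51.9 kcal/mol, and the exo substituted carbon at nitrogen path, -51.9 kcal/mol, about the same; the endo substituted carbon at carbon path, -46.0 kcal/mol, and the exo substituted carbon at carbon path, -46.0 kcal/mol, about the same. Does the reaction energy go along with the barrier here? Among the four paths, in every pair that differs in both, the lower barrier in electronic energy above the separated molecules at ωB97M-V/def2-TZVP//B3LYP-D3(BJ)/def2-SVP in the gas phase goes with the lower reaction energy between the separate, relaxed molecules of the two sides; in two further pairs the barrier differs though the reaction energy does not.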